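Two new bonds have to be made in `F[C:7]([CH:6]=[CH2:4])=[CH2:3].CC(=O)OC[CH:1]=[O:8]>>CC(=O)OC[C@H:1]1[CH2:3][C:7](F)=[CH:6][CH2:4][O:8]1`: C3-C1 and C4-O8. As drawn, no bond has to be broken outright. C1-O8 drops to a single bond, C3-C7 and C6-C4 each drop to a single bond, and C7-C6 rises to a double bond. The diene `[CH2:4]=[CH:6][C:7](=[CH2:3])F` carries its fluorine on C7, and this same molecule takes part in each of the four cases discussed here. C3 and C4 are its two termini, while C1 and O8 are the carbonyl carbon and oxygen of the aldehyde. The drawn product is a six-membered ring made up of C1, C3, C7, C6, C4 and O8, with the fluorine remaining on C7.

One position varies: the group on C1, the atom that takes up the new bond to C3. The aldehyde `CC(=O)OC[CH:1]=[O:8]` bears the acetoxymethyl group, a methylene carbon on C1 that carries the ester oxygen. The aldehydes `N#Cc1cccc([CH:1]=[O:8])c1` and `[O:8]=[CH:1]c1ccccc1Cl` both put a benzene ring on C1. In the 3-cyanophenyl group the cyano group stands meta to the ring carbon joined to C1, and in the 2-chlorophenyl group the chlorine stands ortho to it. The aldehyde `[O:8]=[CH:1]C(F)F` again has a saturated carbon on C1, here bearing two fluorines. The four thus fall into two pairs, by the kind of carbon bound to C1. In every member the reacting atoms form a ring of six atoms at the transition state.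

Two questions are open. How high is the barrier in each member, and which other quantity changes along with it?

What follows is electronic energy at ωB97M-V/def2-TZVP on geometries from B3LYP-D3(BJ)/def2-SVP in the gas phase, with each barrier counted from the separated molecules, wherever nothing else is named. Begin with the acetoxymethyl and 3-cyanophenyl members: the barrier in electronic energy above the separated molecules at ωB97M-V/def2-TZVP//B3LYP-D3(BJ)/def2-SVP in the gas phase for the acetoxymethyl member, 22.6 kcal/mol, and that for the 3-cyanophenyl member, 22.8 kcal/mol, are about the same. The remaining two members can be set side by side in the same way: the barrier in electronic energy above the separated molecules at ωB97M-V/def2-TZVP//B3LYP-D3(BJ)/def2-SVP in the gas phase for the 2-chlorophenyl member, 21.6 kcal/mol, is higher than that for the difluoromethyl member, 18.6 kcal/mol. The span of the group comes out as a range of 4.2 kcal/mol between the lowest and the highest value of the barrier in electronic energy above the separated molecules at ωB97M-V/def2-TZVP//B3LYP-D3(BJ)/def2-SVP in the gas phase in the series.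

Now the reaction energies. In rising order of the reaction energy in electronic energy between the separate, relaxed molecules of the two sides at ωB97M-V/def2-TZVP//B3LYP-D3(BJ)/def2-SVP in the gas phase: the difluoromethyl member, -33.5 kcal/mol; the acetoxymethyl member, -27.7 kcal/mol; the 2-chlorophenyl member, -26.5 kcal/mol; the 3-cyanophenyl member, -25.1 kcal/mol. Does the reaction energy go along with the barrier here? Among the four members, in every pair that differs in both, except that of the acetoxymethyl and 2-chlorophenyl members, the lower barrier in electronic energy above the separated molecules at ωB97M-V/def2-TZVP//B3LYP-D3(BJ)/def2-SVP in the gas phase goes with the lower reaction energy between the separate, relaxed molecules of the two sides. Attention turns now to the saddle points themselves.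

How long is C4-O8 at each of them? In rising order of the length of C4-O8 at the transition state: the 2-chlorophenyl member, 1.97 Å, and the 3-cyanophenyl member, 1.98 Å, about the same; the acetoxymethyl member, 2.06 Å; the difluoromethyl member, 2.12 Å. For C3-C1, the optimised structures have a C3-C1 distance of 2.03 Å at the transition state of the acetoxymethyl member and a C3-C1 distance of 2.06 Å at the transition state of the 3-cyanophenyl member. Next come a C3-C1 distance of 2.07 Å at the transition state of the 2-chlorophenyl member and a C3-C1 distance of 2.01 Å at the transition state of the difluoromethyl member.

Distances are one measure of the new bonds, and bond orders are another. By bond order is meant the Wiberg bond order in the IAO basis, at B3LYP-D3(BJ)/def2-SVP. How far has each new bond come on that measure? C3-C1 stands at 48% of its change in bond order at the transition state of the acetoxymethyl member, and C4-O8 stands at 35% of its change in bond order. C3-C1 stands at 48% of its change in bond order at the transition state of the difluoromethyl member, and C4-O8 stands at 31% of its change in bond order. Between the two new bonds of the difluoromethyl member, the calculation sets out the relation directly: at the transition state of the difluoromethyl member, C4-O8 is less advanced than C3-C1.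

Where does each saddle point stand along the path? The transition state of the acetoxymethyl member is central, the transition state of the 3-cyanophenyl member is central, and the transition state of the 2-chlorophenyl member is central. For the remaining member, the transition state of the difluoromethyl member is early.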